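Let me start with what the two paths share. Both begin from the same two molecules, `CC[C:1]#[N+:6][N-:3]C` and `C[C:7](CO)=[CH2:5]`. In the first, C1 carries the ethyl group and is triply bonded to N6. N6 carries the formal plus charge. N3 carries the formal minus charge and a methyl group. In the second, C7 carries a methyl group and a hydroxymethyl group, and it is doubly bonded to the methylene end C5. Each path joins C1 and N3 to the two ends of that double bond. The product of each path holds a ring of five atoms, built from C1, N6, N3, C5 and C7. In each product, C5-C7 drops to a single bond. C1 and N6 end up doubly bonded.

The fork lies in which end goes where. Here is the substituted carbon at carbon path: `CC[C:1]#[N+:6][N-:3]C.C[C:7](CO)=[CH2:5]>>CC[C:1]1=[N:6][N:3](C)[CH2:5][C@@:7]1(C)CO`. On it, C1-C7 forms and N3-C5 forms. C7 ends up bonded to C1, and the methylene C5 sits next to N3. Here is the substituted carbon at nitrogen path: `CC[C:1]#[N+:6][N-:3]C.C[C:7](CO)=[CH2:5]>>CC[C:1]1=[N:6][N:3](C)[C@@:7](C)(CO)[CH2:5]1`. On it, C1-C5 forms and N3-C7 forms. C7 ends up bonded to N3, and the methylene C5 sits next to C1.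

I write down what is open. How high is each barrier? What does each saddle point look like? Where do the two differ? I take the structures of the saddle points now, and the charges are IAO charges and the bond orders are of Wiberg's kind, in the IAO basis, at B3LYP-D3(BJ)/def2-SVP.

I begin with the substituted carbon at carbon path. How far have its two new bonds come? C1-C7 has covered 24% of the way to its product bond order at the transition state of the substituted carbon at carbon path, and N3-C5 has covered 23% of the way to its product bond order. Now I ask the same of the substituted carbon at nitrogen path. C1-C5 has covered 25% of the way to its product bond order at the transition state of the substituted carbon at nitrogen path, and N3-C7 has covered 19% of the way to its product bond order. Where do these saddle points stand along their paths? The transition state is early in both paths.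

Now the heights, measured for both paths from one zero. Here the level is ωB97M-V/def2-TZVP//B3LYP-D3(BJ)/def2-SVP in the gas phase, energies are told in electronic energy and a barrier is measured from the separated molecules, save where something else is named. I put the two paths side by side: going from the substituted carbon at nitrogen path to the substituted carbon at carbon path raises the barrier in electronic energy above the separated molecules at ωB97M-V/def2-TZVP//B3LYP-D3(BJ)/def2-SVP in the gas phase by 1.5 kcal/mol, from 5.6 kcal/mol to 7.1 kcal/mol. I commit to the outcome of the calculation: the substituted carbon at nitrogen path is favoured over the substituted carbon at carbon path, of the paths computed.

What sets the two saddle points apart? I go atom by atom. N3 takes a new bond on each path, and I look there next. The charge on N3 at the transition state of the substituted carbon at nitrogen path, -0.25 e, is more negative than that at the transition state of the substituted carbon at carbon path, -0.22 e. C1 is the other end of the partner. The charge on C1 at the transition state of the substituted carbon at nitrogen path, 0.03 e, and that at the transition state of the substituted carbon at carbon path, 0.02 e, are about the same. Then the two ends of the double bond. On the substituted carbon at carbon path, C5 carries -0.30 e on C5 at the transition state of the substituted carbon at carbon path, and C7 carries -0.01 e on C7. On the substituted carbon at nitrogen path, C5 carries -0.32 e on C5 at the transition state of the substituted carbon at nitrogen path, and C7 carries 0.02 e on C7.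

I turn to the two products. How do they stand against the starting molecules? The reaction energy in electronic energy between the separate, relaxed molecules of the two sides at ωB97M-V/def2-TZVP//B3LYP-D3(BJ)/def2-SVP in the gas phase on the substituted carbon at carbon path, -69.9 kcal/mol, is higher than that on the substituted carbon at nitrogen path, -71.6 kcal/mol.

One step remains: the barriers once more, at the level that gave the geometries. In the calculation, the barrier in electronic energy above the separated molecules at B3LYP-D3(BJ)/def2-SVP in the gas phase on the substituted carbon at nitrogen path, 2.1 kcal/mol, is lower than that on the substituted carbon at carbon path, 3.7 kcal/mol.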